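Let us write the step across the board: `Fc1ccc(/[N:10]=[CH:8]/c2cc3ccsc3s2)cc1.O=[C:4]([C@H]1CCC[N:7]1[C:9]1=[CH:3]COCC1)[OH:2]>>O=[C:4]([C@H]1CCC/[N+:7]1=[C:9]1\CCOC[C@H:3]1[C@@H:8](c1cc2ccsc2s1)[NH:10]c1ccc(F)cc1)[O-:2]`. The forecaster thought that the enamine carbon C3 would attack the imine carbon C8 and that the carboxylic acid would hand its proton H2 to the imine nitrogen N10. As drawn, the step is an addition of a proline enamine to an imine. The source is the neural network potential OrbMol v2.

Before we go on with that reasoning, we read the drawing for ourselves. C8-C3 forms, N10-H2 forms and H2-O2 breaks. C9-C3 drops to a single bond, N7-C9 rises to a double bond and N10-C8 drops to a single bond. The product carries a positive charge on N7 and a negative charge on O2.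

Now let us take the forecaster's reasoning on the two partners in turn. The forecaster reasoned that the nitrogen lone pair would push density onto C3 and make the enamine a fairly good donor. The forecaster judged that the ring oxygen would slightly lower the nucleophilicity of C3. It argued that C3 would also have to pyramidalise. The forecaster thought that the fused thiophene ring would mildly reduce the electrophilicity of C8, and it judged that the fluorophenyl ring would make N10 a modest base. In the forecaster's view charge separation would be costly without solvent, but the internal proton transfer would offset much of that cost. The forecaster inferred one figure for the barrier from all of this.

The forecaster then turned to the lengths at the transition state. It judged the length of C8-C3 by what it pictured as typical of enamine additions to activated electrophiles. The forecaster reasoned that N10 would become strongly basic as C8 is attacked and that the acid would be held directly against it. Proton transfer should therefore be well advanced, with H2-O2 clearly stretched and H2 roughly shared between O2 and N10.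

Now the calculation. Gas-phase electronic energy is meant, and barriers count from the complex of the two partners, unless said otherwise.

How high is the climb? The calculation finds a 16.8 kcal/mol barrier. Only one starting conformer was followed. The blind forecast of 12.0 kcal/mol for the barrier turned out 4.8 kcal/mol too low. And how does the product side stand? Here we note a reaction energy of 3.3 kcal/mol, between the minima at the two ends of the path. One correction fitted to DFT is in the numbers, the saddle point lowered by three tenths of a kcal/mol.

Next we look at the new carbon-carbon bond. In the product we read C8-C3 at 1.60 Å at the product end of the path. The optimised saddle point shows C8-C3 at 2.25 Å at the transition state. The forecast of 2.05 Å for C8-C3 turned out 0.20 Å too short.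

Let us now ask how far each bond has changed. GFN2-xTB supplied the Wiberg bond orders. The saddle point has C8-C3 with a bond order of 0.31 at the transition state, beside C9-C3 with a bond order of 1.38 and N7-C9 with a bond order of 1.37. On the imine and the carboxyl group we write down N10-C8 with a bond order of 1.36 and O2-C4 with a bond order of 1.43. For the proton we add N10-H2 with a bond order of 0.82 and H2-O2 with a bond order of 0.08.

What about the lengths around the proton? On the nitrogen side the product has N10-H2 at 1.02 Å at the product end of the path, and the transition state has N10-H2 at 1.04 Å at the transition state. On the oxygen side the reactant has H2-O2 at 0.97 Å at the reactant end of the path, and the transition state has H2-O2 at 1.68 Å at the transition state. The forecast of 1.20 Å for H2-O2 turned out 0.48 Å too short. The potential copies ωB97M-V/def2-TZVPD.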